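Trust nothing that the drawing does not show, and begin with the drawing itself. The reaction as drawn is `C[C:2](=[O:9])[CH:6]=[C:10]=[O:7].c1csc([C:4]#[CH:3])c1>>C[c:2]1[o:9][cH:3][c:4](-c2cccs2)[c:10](=[O:7])[cH:6]1`. In `C[C:2](=[O:9])[CH:6]=[C:10]=[O:7]`, C2 carries a methyl group and a double bond to O9, and its other neighbour is C6, a carbon with one hydrogen. C6 is double-bonded to C10, and C10 is double-bonded to O7, so O9, C2, C6, C10 and O7 make one unbroken chain of atoms. In `c1csc([C:4]#[CH:3])c1`, C4 carries the thiophene ring directly, C3 carries one hydrogen, and a triple bond joins the two. Of the groups at hand, the thiophene ring sits on a reacting atom, C4, while the methyl group sits on C2, next to the reacting O9.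

The product, `C[c:2]1[o:9][cH:3][c:4](-c2cccs2)[c:10](=[O:7])[cH:6]1`, has O9 bonded to C3 and C10 bonded to C4. Two bonds form, O9-C3 and C10-C4, and a six-membered ring closes through C2, O9, C3, C4, C10 and C6. Inside the chain, O9-C2 drops to a single bond and C6-C10 drops to a single bond, while C2-C6 rises to a double bond; C3-C4 is a double bond in the product.

The step drawn here, read from left to right, is a [4+2] cycloaddition of an alpha-oxoketene with an alkyne to a 4H-pyran-4-one.

Everything from here on is what the calculation gives. What follows is electronic energy at B3LYP-D3(BJ)/def2-SVP in the gas phase wherever nothing else is named, with each barrier counted from the complex of the two partners. By bond order is meant the Wiberg bond order in the IAO basis.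

How far apart are O9 and C3, and how far C10 and C4? At 2% of the stretch of the path in which the bonds change the electronic energy at B3LYP-D3(BJ)/def2-SVP in the gas phase is 15.8 kcal/mol above the complex of the two partners, with O9-C3 at 2.32 Å (bond order 0.07), C10-C4 at 2.60 Å (0.05).

Where does the transition state lie? The transition state comes at 37% of the stretch of the path in which the bonds change. Judged by how far the bond changes have come at the transition state, 26% on average (under 40% early, over 60% late), the transition state is early; the per cent of the stretch says where it lies on the way, which is another measure. The path has a single stage.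

How high is the barrier at that point of the path? The calculation gives the step a 24.2 kcal/mol barrier in electronic energy above the complex of the two partners at B3LYP-D3(BJ)/def2-SVP in the gas phase. Beside it stands a 30.2 kcal/mol barrier in electronic energy above the complex of the two partners at ωB97M-V/def2-TZVP//B3LYP-D3(BJ)/def2-SVP in the gas phase.

What do O9-C3 and C10-C4 look like at the saddle point, distance and bond order both? At 37% of the stretch of the path in which the bonds change the electronic energy at B3LYP-D3(BJ)/def2-SVP in the gas phase is 24.2 kcal/mol above the complex of the two partners, with O9-C3 at 2.03 Å (bond order 0.29), C10-C4 at 2.18 Å (0.28).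

At 37% of that stretch the path is not yet at its end: the energy there lies 81.1 kcal/mol above the minimum at the product end of the path. The step carries a -56.9 kcal/mol reaction energy in electronic energy between the minima at the two ends of the path at B3LYP-D3(BJ)/def2-SVP in the gas phase.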